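`[H]/[N:2]=[N:6]\[NH:1][C:8](C)(C)[CH3:7]`

A: The tert-butyl group sits on N1, which also carries one hydrogen and is joined to N6. N6 is double-bonded to N2, the terminal nitrogen, and N2 carries a hydrogen. C7 is one of the three methyl carbons on C8. The step as drawn is `[H]/[N:2]=[N:6]\[NH:1][C:8](C)(C)[CH3:7]>>C[C-:8](C)/[NH+:1]=[N:6]\[NH:2][CH3:7]`.

B: What must change between the two ends?

A: C7-N2 forms and C8-C7 breaks, so the methyl group of C7 moves from C8 to N2. N6-N2 drops to a single bond, and N1-N6 rises to a double bond. In the drawn product C8 bears a formal negative charge and two methyl groups, and N1 bears a formal positive charge.

B: What would one expect from these structures alone?

A: The forecaster reasoned that two methyl groups would give C8 no support for its negative charge. It argued that such charge separation would be very costly and that the transition state would be late. The forecaster thought N2 would have to attack a saturated carbon with a carbanion as the leaving group. It guessed a figure for the barrier from this.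

B: And the two bonds?

A: The forecaster judged the C8-C7 bond to be strong. It reasoned that C7-N2 would form only once the methyl group had substantially detached, and it expected C8-C7 to change before C7-N2. The whole shift should run as a single motion with one transition state and no intermediate.

B: Then follow the path. On what terms?

A: The level is B3LYP-D3(BJ)/def2-SVP in the gas phase and the energies are given in electronic energy, unless something else is named; a barrier is counted from the minimum at the reactant end of the path. Throughout, by bond order is meant the Wiberg bond order in the IAO basis.

B: Where do C7-N2 and C8-C7 stand on the way up?

A: At 51% of the stretch of the path in which the bonds change the electronic energy at B3LYP-D3(BJ)/def2-SVP in the gas phase is 71.8 kcal/mol above the minimum at the reactant end of the path, with C7-N2 at 2.20 Å (bond order 0.31), C8-C7 at 2.36 Å (0.55).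

B: Where does the transition state lie?

A: The transition state comes at 64% of the stretch of the path in which the bonds change. At the saddle point the calculation gives a barrier of 75.6 kcal/mol in electronic energy above the minimum at the reactant end of the path at B3LYP-D3(BJ)/def2-SVP in the gas phase. Beside it stands a barrier of 82.8 kcal/mol in electronic energy above the minimum at the reactant end of the path at ωB97M-V/def2-TZVP//B3LYP-D3(BJ)/def2-SVP in the gas phase.

B: What of its position along the path?

A: The blind forecast that the transition state would be late does not hold: judged by how far the bond changes have come, the transition state is central.

B: And its height?

A: The blind forecast of 65.0 kcal/mol for the barrier in electronic energy above the minimum at the reactant end of the path at B3LYP-D3(BJ)/def2-SVP in the gas phase lies 10.6 kcal/mol under the calculated value.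

B: Do C8-C7 and C7-N2 change together or one after the other?

A: The blind forecast that C8-C7 would change before C7-N2 along the path has the numbers leaning for it: they put C8-C7 ahead, though not by enough on every measure for a firm call.

B: How many stages does the path have?

A: The forecast that the path would run in one stage holds: the path runs in one stage.

B: What do C7-N2 and C8-C7 look like beyond the saddle point?

A: At 77% of the stretch of the path in which the bonds change the electronic energy at B3LYP-D3(BJ)/def2-SVP in the gas phase is 71.7 kcal/mol above the minimum at the reactant end of the path, with C7-N2 at 1.92 Å (bond order 0.73), C8-C7 at 2.52 Å (0.19). At 77% of that stretch the path is not yet at its end: the energy there lies 46.2 kcal/mol above the minimum at the product end of the path. The step has a 25.5 kcal/mol reaction energy in electronic energy between the minima at the two ends of the path at B3LYP-D3(BJ)/def2-SVP in the gas phase.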